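`C[C:6]1=[CH:5]C[CH:9]=[CH:2]1.N#C/[CH:8]=[CH:4]/Cl`

Six carbon atoms make up the ring of reacting atoms at the saddle point: C5, C6, C2 and C9 of the diene `CC1=CCC=C1`, and C8 and C4 of the alkene `N#C/C=C/Cl`. In the labelled form the step is `C[C:6]1=[CH:5]C[CH:9]=[CH:2]1.N#C/[CH:8]=[CH:4]/Cl>>C[C:6]1=[CH:2][C@H:9]2C[C@@H:5]1[C@@H:8](C#N)[C@@H:4]2Cl`. In the diene, C6 bears a methyl group and is drawn with a double bond to C5; C2 is drawn with a double bond to C9; a methylene group joins C5 and C9 and closes a ring of five carbon atoms. In the alkene, C8 bears the cyano group and C4 bears the chlorine atom.

Two bonds form: C5-C8 is a new bond, and C9-C4 is a new bond. C6-C2 rises to a double bond. C5-C6 drops to a single bond, C2-C9 drops to a single bond, and C8-C4 drops to a single bond. The product `C[C:6]1=[CH:2][C@H:9]2C[C@@H:5]1[C@@H:8](C#N)[C@@H:4]2Cl` is bicyclic, with the methylene group as a bridge between C5 and C9. The saddle point has the endo shape.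

The saddle point and the minima on both sides were optimised at B3LYP-D3(BJ)/def2-SVP in the gas phase; every other level named below is a single point on these structures. How high is the barrier at the level of the optimisation, and what is the energy of the product against the starting molecules? A convention comes before the energies: barriers are counted from the separated molecules; unless something else is named they are given in electronic energy, in the gas phase, at B3LYP-D3(BJ)/def2-SVP. The optimised structures yield a barrier of 8.5 kcal/mol in electronic energy above the separated molecules at B3LYP-D3(BJ)/def2-SVP in the gas phase. For the whole step the same structures give a reaction energy of -31.9 kcal/mol in electronic energy between the separate, relaxed molecules of the two sides at B3LYP-D3(BJ)/def2-SVP in the gas phase.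

What do the three other levels give for this saddle point? The single point with the next hybrid yields a barrier of 9.6 kcal/mol in electronic energy above the separated molecules at PBE0-D3(BJ)/def2-TZVP//B3LYP-D3(BJ)/def2-SVP in the gas phase. Set against the level of the optimisation, in electronic energy in the gas phase, the change from B3LYP-D3(BJ)/def2-SVP to PBE0-D3(BJ)/def2-TZVP//B3LYP-D3(BJ)/def2-SVP raises the barrier, counted from the separated molecules, by 1.1 kcal/mol. The product side comes out as a reaction energy of -36.2 kcal/mol in electronic energy between the separate, relaxed molecules of the two sides at PBE0-D3(BJ)/def2-TZVP//B3LYP-D3(BJ)/def2-SVP in the gas phase.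

Two levels remain. One of them returns a barrier of 14.4 kcal/mol in electronic energy above the separated molecules at ωB97M-V/def2-TZVP//B3LYP-D3(BJ)/def2-SVP in the gas phase. Here, in electronic energy in the gas phase, the change from B3LYP-D3(BJ)/def2-SVP to ωB97M-V/def2-TZVP//B3LYP-D3(BJ)/def2-SVP raises the barrier, counted from the separated molecules, by 6.0 kcal/mol. With it goes a reaction energy of -35.1 kcal/mol in electronic energy between the separate, relaxed molecules of the two sides at ωB97M-V/def2-TZVP//B3LYP-D3(BJ)/def2-SVP in the gas phase.

The remaining single point has a barrier of 16.9 kcal/mol in electronic energy above the separated molecules at ωB97X-D/def2-TZVP//B3LYP-D3(BJ)/def2-SVP in the gas phase. Its value for the whole step is a reaction energy of -32.4 kcal/mol in electronic energy between the separate, relaxed molecules of the two sides at ωB97X-D/def2-TZVP//B3LYP-D3(BJ)/def2-SVP in the gas phase. As for the shift, in electronic energy in the gas phase, the change from B3LYP-D3(BJ)/def2-SVP to ωB97X-D/def2-TZVP//B3LYP-D3(BJ)/def2-SVP raises the barrier, counted from the separated molecules, by 8.4 kcal/mol.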